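`CC(C)O/[C:3](=[CH:4]/[CH-:10][N+:2](C)=[CH2:6])[CH3:9]`

The bonds to be made and broken are H9-C6, which forms, and H9-C9, which breaks, in the reaction `CC(C)O/[C:3](=[CH:4]/[CH-:10][N+:2](C)=[CH2:6])[CH3:9]>>CC(C)O[C:3](/[CH:4]=[CH:10]\[N:2](C)[CH3:6])=[CH2:9]`. As drawn, from left to right, this step is a [1,6] shift of hydrogen from a methyl group, cis to the dipole on the far carbon of the vinyl group, to the methylene end of a vinyl azomethine ylide, giving an N-methyl-1-aminodiene.

In the reactant, C3 carries the isopropoxy group and the methyl group whose carbon is C9, and it is double-bonded to C4. C4 is joined by a single bond to C10, which bears the formal negative charge. C10 is bonded to N2, which bears the formal positive charge, a methyl group and a double bond to C6, the methylene end. C9 and C6 are linked through C3, C4, C10 and N2. C9 carries three hydrogens in the reactant and two in the product; C6 carries two in the reactant and three in the product. The atom to watch is H9, bonded to C9 in the reactant and to C6 in the product.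

The drawn product carries no formal charges: C9 is a methylene carbon, C6 is a methyl carbon on a neutral N2, and the double bonds stand between C9 and C3 and between C4 and C10. C9-C3 rises to a double bond, C4-C10 rises to a double bond, C3-C4 drops to a single bond and N2-C6 drops to a single bond. The methyl group on N2 and the isopropoxy group on C3 stay as drawn on both sides.

Distances and energies along the path come from the calculation. The setting, unless another is named: electronic energy, B3LYP-D3(BJ)/def2-SVP, the gas phase, with a barrier measured from the minimum at the reactant end of the path. Bond orders are Wiberg bond orders in the IAO basis.

What lengths do H9-C6 and H9-C9 have on the climb? At 24% of the stretch of the path in which the bonds change, the electronic energy at B3LYP-D3(BJ)/def2-SVP in the gas phase is 2.3 kcal/mol above the minimum at the reactant end of the path, with H9-C6 at 1.78 Å (bond order 0.16), H9-C9 at 1.15 Å (0.78).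

Where does the transition state lie? The transition state lies at 45% of the stretch of the path in which the bonds change.

How high is the barrier? The calculation gives a barrier of 4.0 kcal/mol in electronic energy above the minimum at the reactant end of the path at B3LYP-D3(BJ)/def2-SVP in the gas phase. Beside it stands a barrier of 7.2 kcal/mol in electronic energy above the minimum at the reactant end of the path at ωB97M-V/def2-TZVP//B3LYP-D3(BJ)/def2-SVP in the gas phase.

How far have the forming and the breaking bond come at the transition state? Early or late is judged here by the bond orders: on average the two forming and breaking bonds have come 36% of their way at the transition state (early under 40%, late over 60%), which makes it early; the place on the way, in per cent of the stretch, is a second measure. The path runs in one stage.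

For H9-C6 and H9-C9 the path then offers a further point: at 47% of the stretch of the path in which the bonds change, the electronic energy at B3LYP-D3(BJ)/def2-SVP in the gas phase is 3.9 kcal/mol above the minimum at the reactant end of the path, with H9-C6 at 1.47 Å (bond order 0.42), H9-C9 at 1.33 Å (0.52). At 47% of that stretch the path is not yet at its end: the energy there lies 25.7 kcal/mol above the minimum at the product end of the path. The step has a reaction energy that comes to -21.8 kcal/mol in electronic energy between the minima at the two ends of the path at B3LYP-D3(BJ)/def2-SVP in the gas phase.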